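`C[Si](C)(C)C/[C:3](=[CH:2]/[C:9](C)=[O:8])[CH3:1]`

The bond to be made is H1-O8 and the bond to be broken is H1-C1, as the labels of `C[Si](C)(C)C/[C:3](=[CH:2]/[C:9](C)=[O:8])[CH3:1]>>C[Si](C)(C)C[C:3](/[CH:2]=[C:9](/C)[OH:8])=[CH2:1]` show. As drawn, from left to right, this step is a [1,5] sigmatropic shift of hydrogen from a methyl group, cis to the carbonyl group, to the oxygen of an enone or enal, giving a dienol. The reactant is an enone: C9 carries O8 as its carbonyl oxygen together with a methyl group, and it is joined by a single bond to C2, a carbon with one hydrogen that stands in a double bond to C3. C3 carries two carbon substituents: the methyl carbon C1, which holds H1, and a methylene group bound to the silicon of a trimethylsilyl group. H1 passes from C1 to O8. C1-C3 rises to a double bond, with C1 as a methylene end. C3-C2 drops to a single bond, and C2-C9 rises to a double bond. C9-O8 drops to a single bond, and O8 with H1 is the hydroxyl group of the dienol, attached at C9. The geometries are those optimised in the gas phase, and a solvent model enters by single-point energies on them; all barriers rest on electronic energies from B3LYP-D3(BJ)/def2-SVP; as its zero a barrier has the reactant at its lowest located minimum. This step's barrier stands at 26.3 kcal/mol in the gas phase and at 27.7 kcal/mol in a conductor-like polarizable continuum model of acetonitrile: a change of +1.4 kcal/mol. In the class as counted, 169 steps, eight of ten shifts lie from +0.7 kcal/mol to +1.5 kcal/mol, around a median of +1.1 kcal/mol; this step is one of the counted; it lies within that span. With a further step of the class in view, its barrier in the gas phase plus 1.1 kcal/mol stands for the one in the conductor-like model of acetonitrile, the margin being 0.4 kcal/mol, the span's greatest distance from the median; such a margin leaves the continuum model's own error aside. With this step's own numbers the rule reads 26.3 kcal/mol plus 1.1 kcal/mol, or 27.4 kcal/mol, beside 27.7 kcal/mol computed in the conductor-like model of acetonitrile, a distance of 0.3 kcal/mol, inside the margin; the barrier in the gas phase, left as it is, lies 1.4 kcal/mol from the value computed in the conductor-like model of acetonitrile.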